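`COC(=O)c1cccc(-[n:5]2[n:3][c:4](C)[o:2][c:6]2=O)c1`

Notes to self: read the structure first. The ring is five-membered, with two nitrogens, one oxygen and two carbons. C4 carries a methyl group. N5 carries a benzene ring, and that benzene ring has a methyl ester meta to N5. C6 carries an exocyclic carbonyl oxygen and is bonded to both N5 and O2. N3 sits between C4 and N5.

The step as drawn: `COC(=O)c1cccc(-[n:5]2[n:3][c:4](C)[o:2][c:6]2=O)c1>>COC(=O)c1cccc([N-:5][N+:3]#[C:4]C)c1.O=[C:6]=[O:2]`.

As drawn, from left to right, this step is a loss of carbon dioxide from a 1,3,4-oxadiazol-2(3H)-one to a nitrile imine.

Two bonds break, C4-O2 and N5-C6. C6-O2 rises to a double bond, and those two atoms leave as carbon dioxide, while C4-N3 rises to a triple bond. What stays behind is the chain C4, N3, N5, with the methyl group on one end and the benzene ring on the other.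

The forecaster reasoned that the delocalisation around O2, C6 and N5 would have to be given up. It reasoned that carbon dioxide would supply the main driving force. It expected the nitrile imine to be a high-energy fragment. The forecaster concluded that the products should still lie above the reactant in electronic energy. The forecaster argued that two strong bonds would have to break at once in a neutral, closed-shell fragmentation. It expected the meta ester to lower the barrier only slightly.

Now the height of the climb. Unless something else is named, an energy here is an electronic energy at ωB97M-V/def2-TZVP on geometries from B3LYP-D3(BJ)/def2-SVP in the gas phase, and a barrier is counted from the reactant at its lowest located minimum. The calculation places the saddle point at a 58.8 kcal/mol barrier in electronic energy above the reactant at its lowest located minimum at ωB97M-V/def2-TZVP//B3LYP-D3(BJ)/def2-SVP in the gas phase. The blind forecast of 40.0 kcal/mol for the barrier in electronic energy above the reactant at its lowest located minimum at ωB97M-V/def2-TZVP//B3LYP-D3(BJ)/def2-SVP in the gas phase was 18.8 kcal/mol too low.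

Next, the kinds of energy. Zero-point vibrations bring us to a 55.3 kcal/mol barrier in electronic energy with zero-point energy above the reactant at its lowest located minimum at ωB97M-V/def2-TZVP//B3LYP-D3(BJ)/def2-SVP in the gas phase. The enthalpy entry is a 56.2 kcal/mol barrier in enthalpy above the reactant at its lowest located minimum at ωB97M-V/def2-TZVP//B3LYP-D3(BJ)/def2-SVP in the gas phase.

The free energy of activation is the free-energy difference between the saddle point and the starting minimum, the quantity that enters a rate expression. The harmonic treatment yields a 53.4 kcal/mol barrier in free energy (harmonic, 1 atm) above the reactant at its lowest located minimum at ωB97M-V/def2-TZVP//B3LYP-D3(BJ)/def2-SVP in the gas phase. Treating the low modes differently yields a 54.0 kcal/mol barrier in free energy (low modes after Grimme, 1 atm) above the reactant at its lowest located minimum at ωB97M-V/def2-TZVP//B3LYP-D3(BJ)/def2-SVP in the gas phase. The standard state comes last, with a 53.4 kcal/mol barrier in free energy (harmonic, 1 M) above the reactant at its lowest located minimum at ωB97M-V/def2-TZVP//B3LYP-D3(BJ)/def2-SVP in the gas phase and a 54.0 kcal/mol barrier in free energy (low modes after Grimme, 1 M) above the reactant at its lowest located minimum at ωB97M-V/def2-TZVP//B3LYP-D3(BJ)/def2-SVP in the gas phase.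

Then the starting point of the count. The path has its own minimum at the reactant end, and from there the calculation has a 58.9 kcal/mol barrier in electronic energy above the minimum at the reactant end of the path at ωB97M-V/def2-TZVP//B3LYP-D3(BJ)/def2-SVP in the gas phase.

Finally, where the step leads. The path closes with a reaction energy of 43.0 kcal/mol in electronic energy between the minima at the two ends of the path at ωB97M-V/def2-TZVP//B3LYP-D3(BJ)/def2-SVP in the gas phase. Its ends also show a reaction energy of 37.2 kcal/mol in electronic energy between the minima at the two ends of the path at B3LYP-D3(BJ)/def2-SVP in the gas phase. The step also has a reaction energy of 47.9 kcal/mol in electronic energy between the separate, relaxed molecules of the two sides at ωB97M-V/def2-TZVP//B3LYP-D3(BJ)/def2-SVP in the gas phase. The blind forecast of 17.0 kcal/mol for the reaction energy in electronic energy between the separate, relaxed molecules of the two sides at ωB97M-V/def2-TZVP//B3LYP-D3(BJ)/def2-SVP in the gas phase was 30.9 kcal/mol too low.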